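`C[C:4](=[O:1])[N:5](CC#N)[SiH3:2]`

Start with what is drawn. N5 carries three groups: a silyl group with Si2 at its centre, a cyanomethyl group, and C4. C4 bears a methyl group and is double-bonded to O1, so O1 and Si2 stand on either side of the N5-C4 unit. The reaction as drawn is `C[C:4](=[O:1])[N:5](CC#N)[SiH3:2]>>C/[C:4]([O:1][SiH3:2])=[N:5]\CC#N`.

The step drawn here, read from left to right, is a 1,3-shift of a silyl group from nitrogen to oxygen. Si2-O1 forms and Si2-N5 breaks. N5-C4 rises to a double bond and C4-O1 drops to a single bond.

What would one expect from these structures? Silicon should be bonded to nitrogen and oxygen at once at the saddle point. The forecaster reasoned that the cyanomethyl group would pull electron density from the nitrogen lone pair. It reasoned that this would weaken the nitrogen-silicon bond and make the oxygen a less basic partner. It concluded that these two effects would roughly cancel and that the barrier would be an ordinary one. The forecaster argued that silicon could accept a fifth ligand. It concluded that the silicon-oxygen bond would advance first and that the silicon-nitrogen bond would break after the transition state. The forecaster judged that the two partial bonds would be comparable at the saddle point, so that the transition state would sit midway. The forecaster pictured both bond changes in one smooth passage over a single saddle point.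

Now the path. Throughout, energies are given in electronic energy at B3LYP-D3(BJ)/def2-SVP in the gas phase, unless something else is named, and a barrier is counted from the minimum at the reactant end of the path. For the bonds, bond orders are Wiberg bond orders in the IAO basis and charges are IAO charges.

Look at Si2, set between O1 and N5. 1% into the stretch of the path in which the bonds change, the electronic energy at B3LYP-D3(BJ)/def2-SVP in the gas phase stands at 1.4 kcal/mol above the minimum at the reactant end of the path; Si2-O1 is 2.46 Å long (bond order 0.11), Si2-N5 is 1.81 Å long (0.76).

Where does the transition state lie? The transition state comes at 48% of the stretch of the path in which the bonds change. The blind forecast that the transition state would be central holds: judged by how far the bond changes have come at the transition state, 54% on average (under 40% early, over 60% late), the transition state is central; the per cent of the stretch says where it lies on the way, which is another measure.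

How high is the barrier? The calculation gives a barrier in electronic energy above the minimum at the reactant end of the path at ωB97M-V/def2-TZVP//B3LYP-D3(BJ)/def2-SVP in the gas phase that comes to 11.6 kcal/mol. The path's own energies give a barrier in electronic energy above the minimum at the reactant end of the path at B3LYP-D3(BJ)/def2-SVP in the gas phase that comes to 14.0 kcal/mol. The blind forecast of 24.0 kcal/mol for the barrier in electronic energy above the minimum at the reactant end of the path at B3LYP-D3(BJ)/def2-SVP in the gas phase lies 10.0 kcal/mol over the calculated value.

Do the two bonds at silicon change together or one after the other? Si2-O1 is half changed at 41% of the stretch of the path in which the bonds change. Si2-N5 is half changed at 50% of that stretch. The blind forecast that Si2-O1 would change before Si2-N5 along the path has the numbers leaning in its favour: they put Si2-O1 ahead, though not by enough on every measure for a firm call. As for the shape of the path, the forecast that the path would run in one stage holds: along the path the bonds change in one stage.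

The eye goes once more to Si2-O1 and Si2-N5. 75% into the stretch of the path in which the bonds change, the electronic energy at B3LYP-D3(BJ)/def2-SVP in the gas phase stands at 9.5 kcal/mol above the minimum at the reactant end of the path; Si2-O1 is 1.79 Å long (bond order 0.63), Si2-N5 is 2.29 Å long (0.23).

At 75% of that stretch the path is not yet at its end: the energy there lies 4.8 kcal/mol above the minimum at the product end of the path. The step comes with a 4.7 kcal/mol reaction energy in electronic energy between the minima at the two ends of the path at B3LYP-D3(BJ)/def2-SVP in the gas phase.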